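`CC[N:7]=[N+:4]=[N-:9].O=[N+]([O-])c1cccc([C:6]#[CH:2])c1`

The bonds of this step change in a ring of five atoms, N7, N4, N9, C2 and C6, and the labels of the drawn reaction place them: `CC[N:7]=[N+:4]=[N-:9].O=[N+]([O-])c1cccc([C:6]#[CH:2])c1>>CC[n:7]1[n:4][n:9][cH:2][c:6]1-c1cccc([N+](=O)[O-])c1`. The step drawn here, read from left to right, is a 1,3-dipolar cycloaddition of an azide to an alkyne. Partner A is `CC[N:7]=[N+:4]=[N-:9]`, which bears N4, N7 and N9, and partner B is `[CH:2]#[C:6]c1cccc([N+](=O)[O-])c1`, which bears C2 and C6. In partner A, N4 stands between N7 and N9; it bears a positive formal charge, N9 bears a negative one, and N7 carries the ethyl group. In partner B, C2 carries a hydrogen, and C6 carries the aryl ring, on which the nitro group stands meta to the triple bond. Two bonds have to form, N7-C6 and N9-C2, and they close the ring, with the ethyl group and the aryl ring on neighbouring ring atoms. How long are these two bonds at the saddle point, and how far has each come? Which partner gives electrons? What does it cost to bend each partner into shape?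

The optimised structure has N7-C6 at 2.22 Å and N9-C2 at 2.13 Å at the transition state. The path finishes with N7-C6 at 1.37 Å at the product end of the path and N9-C2 at 1.36 Å. By bond order is meant the Wiberg bond order in the IAO basis, by charge the IAO charge, at B3LYP-D3(BJ)/def2-SVP. On this scale, N7-C6 stands at 20% of its change in bond order at the transition state, and N9-C2 stands at 24% of its change in bond order. At the transition state, N9-C2 and N7-C6 are about equally far along, with a synchronicity of 0.92 at the transition state. What has happened meanwhile to the bonds already present? Among them, the saddle point carries an N7-N4 bond order of 1.47 at the transition state, an N4-N9 bond order of 2.11 and a C6-C2 bond order of 2.49. Along the path the bonds change in one stage, and the saddle point is early.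

As for the flow of electrons, partner A has given up 0.04 e of charge at the transition state, and partner B has taken up 0.04 e of charge at the transition state. Between the frontier orbitals, the gap from the HOMO of partner A to the LUMO of partner B at B3LYP-D3(BJ)/def2-SVP, 4.3 eV, is smaller than the gap from the HOMO of partner B to the LUMO of partner A at B3LYP-D3(BJ)/def2-SVP, 6.5 eV.

For the energies, unless something else is named, barriers are counted from the separated molecules and given in free energy (low modes after Grimme, 1 atm), in the gas phase, at PBE0-D3(BJ)/def2-SVP//B3LYP-D3(BJ)/def2-SVP. How high is the barrier? The calculation gives a 25.8 kcal/mol barrier in free energy (low modes after Grimme, 1 atm) above the separated molecules at PBE0-D3(BJ)/def2-SVP//B3LYP-D3(BJ)/def2-SVP in the gas phase. The cost of shaping each partner comes next: the electronic distortion energy of partner B at B3LYP-D3(BJ)/def2-SVP in the gas phase, 8.6 kcal/mol, is smaller than that of partner A, 18.7 kcal/mol. The 18.7 kcal/mol of electronic energy to distort partner A, the 8.6 kcal/mol of electronic energy to distort partner B and the electronic interaction energy of -15.0 kcal/mol between them add up to the barrier of 12.3 kcal/mol in electronic energy above the separated molecules at B3LYP-D3(BJ)/def2-SVP in the gas phase. Where does the step end? It arrives at a reaction energy of -64.4 kcal/mol in free energy (low modes after Grimme, 1 atm) between the separate, relaxed molecules of the two sides at PBE0-D3(BJ)/def2-SVP//B3LYP-D3(BJ)/def2-SVP in the gas phase. For steps of this kind the more reliable ωB97M-V/def2-TZVP puts the reaction energy about 9 kcal/mol higher than PBE0-D3(BJ)/def2-SVP does, which would make it about -55 kcal/mol in free energy for this step. ωB97M-V/def2-TZVP also gives this step an electronic barrier of 17.8 kcal/mol.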